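Question: for the reaction `Brc1ccc([CH2:4][C:6](=[O:9])[N-:1][Cl:5])cc1>>Brc1ccc([CH2:4][N:1]=[C:6]=[O:9])cc1.[Cl-:5]`, which bonds change, in what sequence, and how high is the barrier?

Answer: the reactant end of the path holds the anion `Brc1ccc([CH2:4][C:6](=[O:9])[N-:1][Cl:5])cc1`. C4 is a methylene carbon that carries the bromophenyl ring on one side and the carbonyl carbon C6 on the other. C6 holds O9 by a double bond and N1 by a single bond. N1 carries the formal negative charge and a single bond to Cl5, and it has no bond to C4. On the product side stand `Brc1ccc([CH2:4][N:1]=[C:6]=[O:9])cc1` and the chloride ion `[Cl-:5]`. In the isocyanate, C4 is bonded to N1, and C6 is bonded to N1 and to O9 by a double bond each.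

As drawn, from left to right, this step is a Hofmann rearrangement of an N-haloamide anion to an isocyanate and a halide ion.

Three bonds form or break as drawn. C4-N1 forms, C4-C6 breaks and N1-Cl5 breaks. C6-N1 rises to a double bond. N1-Cl5 and C4-N1 meet at N1, and C4-C6 and C4-N1 meet at C4. What stays open is where the transition state lies, how high it stands and in what sequence the bonds change.

Energies and bond orders now come in. The level is B3LYP-D3(BJ)/ma-def2-SVP (with p functions on hydrogen) in a conductor-like polarizable continuum model of water and the energies are given in electronic energy, unless something else is named; a barrier is counted from the minimum at the reactant end of the path; the geometries were optimised in that medium too. By bond order is meant the Wiberg bond order in the IAO basis.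

N1 is the atom to look at, with N1-Cl5 and C4-N1 on it and C4-C6 beside them: 24% into the stretch of the path in which the bonds change, the electronic energy at B3LYP-D3(BJ)/ma-def2-SVP (with p functions on hydrogen) in a conductor-like polarizable continuum model of water stands at 11.9 kcal/mol above the minimum at the reactant end of the path; C4-N1 is 2.21 Å long (bond order 0.13), C4-C6 is 1.65 Å long (0.73), N1-Cl5 is 2.29 Å long (0.56).

Where does the transition state lie? The transition state lies at 36% of the stretch of the path in which the bonds change. How far have the bond changes come there? Judged by how far the bond changes have come at the transition state, 43% on average (under 40% early, over 60% late), the transition state is central; the per cent of the stretch says where it lies on the way, which is another measure. How high does it stand? The calculation gives a barrier in electronic energy above the minimum at the reactant end of the path at B3LYP-D3(BJ)/ma-def2-SVP (with p functions on hydrogen) in a conductor-like polarizable continuum model of water that comes to 14.1 kcal/mol. Beside that figure stands a barrier in electronic energy above the minimum at the reactant end of the path at ωB97M-V/def2-TZVP//B3LYP-D3(BJ)/ma-def2-SVP (with p functions on hydrogen) in a conductor-like polarizable continuum model of water that comes to 21.8 kcal/mol.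

Which has come further there, N1-Cl5 or C4-N1? N1-Cl5 is further along than C4-N1 at the transition state. And C4-C6 against N1-Cl5? At the transition state, C4-C6 is less advanced than N1-Cl5.

Do the three bonds change together or one after the other? Along the path N1-Cl5 changes before C4-N1. N1-Cl5 is half changed at 29% of the stretch of the path in which the bonds change, C4-C6 is half changed at 42% of that stretch, and C4-N1 is half changed at 57% of that stretch. The path has a single stage.

At C4, the neighbours to look at are N1 and C6: 98% into the stretch of the path in which the bonds change, the electronic energy at B3LYP-D3(BJ)/ma-def2-SVP (with p functions on hydrogen) in a conductor-like polarizable continuum model of water stands at 25.7 kcal/mol below the minimum at the reactant end of the path; C4-N1 is 1.52 Å long (bond order 0.87), C4-C6 is 2.16 Å long (0.05), N1-Cl5 is 3.11 Å long (0.01). The point at 98% of that stretch is not the path's end: its energy stands 17.1 kcal/mol above the minimum at the product end of the path. Computed for the step is a reaction energy of -42.8 kcal/mol in electronic energy between the minima at the two ends of the path at B3LYP-D3(BJ)/ma-def2-SVP (with p functions on hydrogen) in a conductor-like polarizable continuum model of water. This step's reaction energy is better taken from ωB97M-V/def2-TZVP, which on the same geometries gives -35.6 kcal/mol.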